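`CO[C@@H:9]1[CH2:1][C:7](C(F)(F)F)=[N:8]1>>CO/[CH:9]=[N:8]\[C:7](C(F)(F)F)=[CH2:1]`

`FC(F)(F)[C:7]1=[N:8][C@H:9](F)[CH2:1]1>>FC(F)(F)[C:7](=[CH2:1])/[N:8]=[CH:9]\F`

One class holds both reactions shown: taken from left to right as drawn, either one is a four-electron ring opening of a 1-azetine.

The single change between the two reactions is the group on C9: the methoxy member carries a methoxy group on that atom, the fluoro member a fluorine atom. On the left-hand side of each reaction stands a four-membered ring of C1, C7, N8 and C9, with a methylene carbon at C1, a trifluoromethyl group on C7, and one hydrogen beside the varied group on C9. On the right-hand side of each stands an open chain with the atom sequence C1, C7, N8, C9, and C1 and C9 are its two ends. The changes are the same in both members. C1-C9 breaks. C1-C7 rises to a double bond. N8-C9 rises to a double bond. C7-N8 drops to a single bond. On the left-hand side, the varied group is bonded to C9, one end of the bond that breaks. On the right-hand side, it is bonded to the same atom, now a chain end and a partner in the new double bond to N8.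

Only the level changes; the reaction energies stay electronic and in the gas phase; one definition serves both members: right-hand side less left-hand side, taken between the reactant and the product, each at its lowest located minimum; a difference of 1.0 kcal/mol or less is too close to call; above that, the lower reaction energy is the more negative or less positive one; the structures of reactants and products were optimised once, at B3LYP-D3(BJ)/def2-SVP, and both levels use them.

The methoxy member's reaction energy at B3LYP-D3(BJ)/def2-SVP amounts to -15.2 kcal/mol, the fluoro member's to -13.1 kcal/mol: the methoxy member is lower in reaction energy by 2.1 kcal/mol.

At ωB97M-V/def2-TZVP the methoxy member shows a reaction energy of -8.5 kcal/mol, the fluoro member one of -8.0 kcal/mol: a difference of 0.5 kcal/mol, too close to call.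

On paper, the fluoro member's reaction forwards and the methoxy member's backwards add up to an exchange, whose energy is the fluoro member's reaction energy less the methoxy member's.

The shifts from B3LYP-D3(BJ)/def2-SVP to ωB97M-V/def2-TZVP are +6.7 kcal/mol (the methoxy member) and +5.1 kcal/mol (the fluoro member); with its sign, the difference is +2.1 kcal/mol before and +0.5 kcal/mol after the change, 1.6 kcal/mol apart.

The count for this class covers 399 pairs built from 336 reactions: by size, reaction energies shift by 5.2 kcal/mol in the median and differences change by 0.8 kcal/mol; eight in ten differences change by no more than 1.6 kcal/mol; for the 308 pairs that can be ranked at B3LYP-D3(BJ)/def2-SVP, the ranking at ωB97M-V/def2-TZVP is the same in 261, reversed in none and too close to call in 47; the pairs counted for the class include this pair.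

If a pair is a new one of this class, take the difference as it stands at B3LYP-D3(BJ)/def2-SVP and use that value at ωB97M-V/def2-TZVP: eight pairs out of ten stay within 1.6 kcal/mol; in 261 of the 308 ranked pairs the lower member stays the same; single reaction energies are shifted at least twice as much, 5.2 kcal/mol against 0.8 kcal/mol in the median; the counts compare one setting with the other and give no verdict on either level.

In this pair the difference changes by 1.6 kcal/mol, within the rule's 1.6 kcal/mol; the methoxy member lies lower at B3LYP-D3(BJ)/def2-SVP, while at ωB97M-V/def2-TZVP no lower member can be named.

How often such an estimate holds was counted on some computed cases of the class; for further cases it may hold less often.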